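`[Au+:4]<-1(<-[P:7](c2ccccc2)(c2ccccc2)c2ccccc2)<-[C:5](CN[C:6](c2ccc(N3C(=O)/C(=C\c4oc(cc4)C)SC3=S)cc2[OH:3])=[O:1])#[CH:2]1`

The aryl ring on C6 with its hydroxyl group, the thioxothiazolidinone ring on that aryl ring, and the methylfuran joined to it through a carbon-carbon double bond all stay the same on both sides of the step. The step, the ring formation of a gold-held propargyl benzamide, reads `[Au+:4]<-1(<-[P:7](c2ccccc2)(c2ccccc2)c2ccccc2)<-[C:5](CN[C:6](c2ccc(N3C(=O)/C(=C\c4oc(cc4)C)SC3=S)cc2[OH:3])=[O:1])#[CH:2]1>>[Au:4](<-[P:7](c1ccccc1)(c1ccccc1)c1ccccc1)/[CH:2]=[C:5]1\C[NH+]=[C:6]([O:1]1)c1ccc(cc1[OH:3])N1C(=S)S/C(C1=O)=C/c1ccc(C)o1`. Arrows in the drawing mark atoms through which ligands lend electrons to the metal, and arrows from neighbouring carbons stand for one side-on hold. In the starting complex Au4 carries triphenylphosphine, and the alkyne C2-C5 is its other ligand. The origin of both geometries and energies is a neural network potential, OrbMol v2. The whole carries one positive charge in all, and the counterion was left out. What happens here is the attack of an amide oxygen on an alkyne bound to gold. As the drawing has it, C5-O1 forms, and Au4-C5 breaks. In the drawing C2-C5 passes from triple to double bond, O1-C6 passes from double to single, and C6 takes a double bond to the nitrogen, which keeps its hydrogen and carries the charge at the end. C5 then belongs to a five-membered ring with O1, C6, the nitrogen and the methylene carbon, and C2 holds gold as part of a vinyl group.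

The forecaster had the structures, the type of step, the method and a remark on the start, but no number. The forecaster read the cationic gold fragment, with its strongly donating phosphine, as a good acceptor that made C5 electrophilic while the alkyne sat almost evenly on the metal. It pictured O1 closing a five-membered ring by the favoured exo route as the metal slid toward terminal C2. It reasoned that the short tether left little in the way, though the chain had to bend. It judged that a hydrogen bond from the ortho hydroxyl weakened O1 a little, while the aryl ring and the amide nitrogen shared the growing positive charge on C6, and it settled on a modest barrier. It weighed the strong sigma bonds gained against the pi bonds given up, let ring strain and the lost amide limit the gain, and called the step clearly downhill. A downhill ring closure with a low barrier, it reasoned, had an early saddle point, with O1 still far from C5 and Au4-C5 already well stretched.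

OrbMol v2 aims to copy ωB97M-V/def2-TZVPD; a small network taught at this level on like steps corrected its electronic energies. The electronic energies hold no zero-point energy. Barriers are counted from the starting minimum, in gas-phase electronic energy. The ring formation has to cross a 21.9 kcal/mol barrier. The barrier belongs to a single starting conformer. The guess for the barrier, 11.0 kcal/mol, ended up 10.9 kcal/mol too low. The end lies 3.9 kcal/mol above the start. On end minus start the forecaster said -13.0 kcal/mol, which is 16.9 kcal/mol too low.

How far has O1 come at the saddle point? C5-O1 moves from 1.88 Å at the saddle to 1.47 Å at the end. On C5-O1 in the transition structure the forecaster said 2.05 Å, which is 0.17 Å too long. And how far has gold left C5? Au4-C5 is 2.33 Å at the start, 2.66 Å in the transition state and 3.01 Å at the end. The forecast of 2.65 Å for Au4-C5 at the saddle proved 0.01 Å too short. The other alkyne carbon stays on gold throughout and ends as the vinyl carbon. At the start Au4-C2 is 2.25 Å, at the transition state 2.12 Å, at the end 2.06 Å, and the angle Au4-C2-C5 passes from 78° at the start to 100° at the saddle point and to 125° at the end. At the transition state the angle P7-Au4-C2 is 156°, at the end 179°. The bonds of the alkyne and the amide carbonyl follow the drawing. C2-C5 moves from 1.22 Å at the start to 1.27 Å at the saddle and to 1.31 Å at the end. O1-C6 is 1.24 Å at the start, 1.27 Å at the saddle point and 1.31 Å at the end. What of H3, on the hydroxyl group ortho to C6? H3···O1 is 1.7 Å at the start, 1.9 Å at the saddle and 1.9 Å at the end.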